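Chloro member: `CCc1cccc([C:8]#[N+:6][S-:7])c1.Cl[C:3]#[CH:1]>>CCc1cccc(-[c:8]2[n:6][s:7][cH:1][c:3]2Cl)c1`. Bromo member: `CCc1cccc([C:8]#[N+:6][S-:7])c1.Br[C:3]#[CH:1]>>CCc1cccc(-[c:8]2[n:6][s:7][cH:1][c:3]2Br)c1`.

As drawn, from left to right, either reaction is a 1,3-dipolar cycloaddition of a nitrile sulfide to an alkyne.

The same in both the chloro member and the bromo member: the nitrile sulfide. Its chain runs C8, N6, S7, with a formal plus on N6 and a formal minus on S7, and C8 carries a benzene ring with an ethyl group meta to it. The partner in each case is a terminal alkyne, with C3 triple-bonded to C1 and a hydrogen on C1. Two bonds form in each reaction: C8-C3 and S7-C1. No bond breaks as drawn; C8-N6 and C3-C1, both triple in the reactants, end up as bonds of the new ring. That ring has five atoms: three carbons, one nitrogen, one sulfur. One group is changed: chlorine in the chloro member, bromine in the bromo member. It sits on C3, an atom that takes a new bond, so it stands directly on a reacting atom, and it stays there in the product. The chloro member's product is an isothiazole with the aryl ring on C8, chlorine on C3 and hydrogen on C1; the bromo member's product is the same ring with bromine on C3.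

At 1.0 kcal/mol or less a gap counts as too close to call; electronic energy and the gas phase hold for every barrier here; one set of geometries, from B3LYP-D3(BJ)/def2-SVP, serves both levels; for either member a barrier is the height above the separated molecules.

At B3LYP-D3(BJ)/def2-SVP the barrier is 8.0 kcal/mol for the chloro member and 7.2 kcal/mol for the bromo member; at 0.8 kcal/mol apart the two are too close to call.

For the chloro member the barrier at ωB97M-V/def2-TZVP is 12.1 kcal/mol, for the bromo member it is 11.0 kcal/mol, a gap of 1.1 kcal/mol with the bromo member as the lower.

The chloro member's barrier moves by +4.1 kcal/mol from B3LYP-D3(BJ)/def2-SVP to ωB97M-V/def2-TZVP, the bromo member's by +3.8 kcal/mol; with its sign, as the bromo member's barrier less the chloro member's, the gap reads -0.8 kcal/mol and then -1.1 kcal/mol: a move of 0.3 kcal/mol.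

Taking the counted pairs of the class together, 312 pairs of 247 reactions, by size, the median move is 3.8 kcal/mol for a barrier and 0.3 kcal/mol for a gap, and eight gaps of ten move by 0.7 kcal/mol or less; among the 99 pairs with a called gap at B3LYP-D3(BJ)/def2-SVP the order is the same at ωB97M-V/def2-TZVP for 84, the other way round for none and too close to call for 15; the count holds this pair too.

As for a further pair of this class, take the gap at B3LYP-D3(BJ)/def2-SVP as the estimate of the gap at ωB97M-V/def2-TZVP, usually to within 0.7 kcal/mol; against a gap's 0.3 kcal/mol, a barrier's own median move is 3.8 kcal/mol: twice as much or more; none of these numbers says how accurate either level is.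

Worked on this pair: a move of 0.3 kcal/mol, within the 0.7 kcal/mol that eight of ten keep; too close to call at B3LYP-D3(BJ)/def2-SVP, the pair's order is called at ωB97M-V/def2-TZVP: the bromo member has the lower barrier.

How often such an estimate holds was counted on some computed cases of the class; for further cases it may hold less often.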